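How high is the climb in this step? I start with the drawing: `[OH+]=C([CH:7]=[CH2:1])/[C:3](F)=[CH:4]/F>>OC1=[C:3](F)[C@@H:4](F)[CH2:1][CH+:7]1`. As drawn, from left to right, this step is a Nazarov cyclisation. I take the left side atom by atom. A central carbon carries the oxygen, and the formal positive charge is drawn on that oxygen. Two arms leave this carbon. One arm runs through C7 to C1, a methylene end. The other runs through C3, which bears a fluorine, to C4, which bears a fluorine and a hydrogen. Now the right side. The product holds a five-membered ring. C1-C4 is the new bond. C1-C7 drops to a single bond, and so does C3-C4, while the bond from the central carbon to C3 rises to a double bond. The formal positive charge now stands on C7, and the oxygen is a neutral hydroxyl group. That settles the bookkeeping.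

Next I go to the saddle point. How close have the two ends come? The optimised structure has a C1-C4 distance of 2.14 Å at the transition state, and the path ends at a C1-C4 distance of 1.54 Å at the product end of the path. I also check the mode: the saddle point has a single imaginary frequency of 344i cm-1. I need terms for bond change, and here they are: the bond orders are of Wiberg's kind, in the IAO basis and the charges are IAO charges, at B3LYP-D3(BJ)/def2-SVP. How far has the new bond come? I read a bond order of 0.40 for C1-C4 at the transition state. C1-C4 stands at 40% of its change in bond order. And the two drawn double bonds? I find a bond order of 1.45 for C1-C7 and a bond order of 1.28 for C3-C4. Does either end give up electrons as they meet? C1 carries -0.15 e on C1 at the reactant end of the path and -0.19 e on C1 at the transition state. C4 carries 0.25 e on C4 at the reactant end of the path and 0.22 e on C4 at the transition state. Where does this point lie between the two ends? This is an early transition state. I note the shape as well: the path has a single stage.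

Now I can answer my question. What follows is enthalpy at ωB97M-V/def2-TZVP on geometries from B3LYP-D3(BJ)/def2-SVP in the gas phase wherever nothing else is named, with each barrier counted from the reactant at its lowest located minimum. The calculation gives a barrier in enthalpy above the reactant at its lowest located minimum at ωB97M-V/def2-TZVP//B3LYP-D3(BJ)/def2-SVP in the gas phase that comes to 17.6 kcal/mol. Where does the step end? It ends with a reaction energy of -3.1 kcal/mol in enthalpy between the separate, relaxed molecules of the two sides at ωB97M-V/def2-TZVP//B3LYP-D3(BJ)/def2-SVP in the gas phase.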